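`C[C:4](=[O:3])[CH:6]=[C:10]=[O:9].Brc1ccc([C:8]#[CH:5])cc1>>C[c:4]1[o:3][cH:5][c:8](-c2ccc(Br)cc2)[c:10](=[O:9])[cH:6]1`

`C[C:4](=[O:3])[CH:6]=[C:10]=[O:9].c1coc([C:8]#[CH:5])c1>>C[c:4]1[o:3][cH:5][c:8](-c2ccco2)[c:10](=[O:9])[cH:6]1`

Taken from left to right as drawn, the one reaction is a [4+2] cycloaddition of an alpha-oxoketene with an alkyne to a 4H-pyran-4-one and so is the other.

The single change between the two reactions lies on C8: the 4-bromophenyl member carries a 4-bromophenyl group there, the 2-furyl member a 2-furyl group. The left-hand side of each holds two molecules. One of them serves both members: the alpha-oxoketene `C[C:4](=[O:3])[CH:6]=[C:10]=[O:9]`, in which C4 bears a methyl group and the oxygen O3 and is bonded to C6, while C6 is joined by a double bond to the ketene carbon C10, which carries O9. The other is a terminal alkyne, `[CH:5]#[C:8]c1ccc(Br)cc1` in the 4-bromophenyl member and `[CH:5]#[C:8]c1ccco1` in the 2-furyl member, with a triple bond between C5, which bears hydrogen, and C8. The right-hand side holds one molecule, `C[c:4]1[cH:6][c:10](=[O:9])[c:8](-c2ccc(Br)cc2)[cH:5][o:3]1` in the 4-bromophenyl member and `C[c:4]1[cH:6][c:10](=[O:9])[c:8](-c2ccco2)[cH:5][o:3]1` in the 2-furyl member, whose six-membered ring runs O3, C5, C8, C10, C6, C4 and back to O3. Two new bonds appear on the right-hand side: O3-C5 forms and C10-C8 forms. No two atoms bonded on the left-hand side are parted on the right-hand side. O3-C4 drops to a single bond, C6-C10 drops to a single bond, C4-C6 rises to a double bond, and the triple bond C5-C8 drops to a double bond. The varied group stands directly on C8 on both sides: on the left-hand side at one end of the triple bond, on the right-hand side on a ring carbon between C5 and C10. C8 is itself an atom of the new bond C10-C8, and C5, an atom of the new bond O3-C5, lies next to it.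

Two reaction energies within 1.0 kcal/mol of each other are too close to call; otherwise the more negative one is named as the lower; one definition serves both members: right-hand side less left-hand side, taken between the separate, relaxed molecules of the two sides; the reaction energies compared are electronic ones, from the single level B3LYP-D3(BJ)/def2-SVP; structures are not part of the comparison: reactants and products are the gas-phase ones in both media.

The 4-bromophenyl member's reaction energy in the gas phase amounts to -62.3 kcal/mol, the 2-furyl member's to -66.8 kcal/mol; the 2-furyl member's reaction energy is the lower of the two, by 4.5 kcal/mol.

In a conductor-like polarizable continuum model of acetonitrile the reaction energy of the 4-bromophenyl member is -61.2 kcal/mol and that of the 2-furyl member -64.5 kcal/mol: a difference of 3.3 kcal/mol, and the 2-furyl member lies lower.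

The 2-furyl member's reaction energy less the 4-bromophenyl member's equals the energy of an exchange on paper, in which the 2-furyl member's reaction runs forwards and the 4-bromophenyl member's backwards.

The shifts from the gas phase to the conductor-like model of acetonitrile are +1.1 kcal/mol (the 4-bromophenyl member) and +2.3 kcal/mol (the 2-furyl member); the difference reads -4.5 kcal/mol in the gas phase and -3.3 kcal/mol in the conductor-like model of acetonitrile and so changes by 1.2 kcal/mol.

In this class, where 333 pairs of 229 reactions are counted, one reaction energy shifts by 0.9 kcal/mol and a pair's difference by 0.4 kcal/mol (median sizes); in eight pairs out of ten the difference changes by 1.1 kcal/mol at most; a lower member is named in the gas phase in 217 pairs; in the conductor-like model of acetonitrile that member stays lower in 196, gives way in 1, and the call is too close in 20; this pair was itself counted.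

If a further pair from the class is to be judged, the difference in the conductor-like model of acetonitrile can be put equal to the one in the gas phase, a rule that is off by 1.1 kcal/mol or less eight times out of ten; the lower member stays the lower in 196 of 217 pairs that can be ranked; the 0.4 kcal/mol of a difference compares with 0.9 kcal/mol for a reaction energy on its own: at least double; what is measured is the change of medium, not the error of the continuum model.

Carried over unchanged, this pair's difference would be off by 1.2 kcal/mol, outside the 1.1 kcal/mol allowed; in the gas phase as in the conductor-like model of acetonitrile, the lower reaction energy belongs to the 2-furyl member.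

How often such an estimate holds was counted on some computed cases of the class; for further cases it may hold less often.

With the geometries unchanged, a better level, ωB97M-V/def2-TZVP, gives gas-phase reaction energies of -55.6 kcal/mol for the 4-bromophenyl member and -59.4 kcal/mol for the 2-furyl member.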